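In `C[N:9]([CH2:7][CH:4]=[CH2:6])[C:1](c1cc(F)cc(F)c1)=[CH2:3]>>C/[N:9]=[C:1](/c1cc(F)cc(F)c1)[CH2:3][CH2:6][CH:4]=[CH2:7]`, C3-C6 forms and N9-C7 breaks. The new bond joins the two methylene ends, C3 and C6. In the reactant, N9 carries a methyl group, the allyl chain through C7, and C1, and C1 carries the difluorophenyl ring and the double bond to C3. On the enamine side, two more bonds change as drawn: C1-N9 rises to a double bond and C3-C1 drops to a single bond. On the allyl side, C7-C4 rises to a double bond and C4-C6 drops to a single bond. As drawn, from left to right, this step is a Claisen-type [3,3]-sigmatropic rearrangement of an allyl vinyl or allyl aryl ether, sulfide or amine.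

On which structures do the energies stand? The saddle point and the minima on both sides were optimised at B3LYP-D3(BJ)/def2-SVP in gas phase. At the saddle point the reacting atoms form a ring of six atoms, a boat. Each other level is a single point on those structures.

How high is the saddle point above the reactant, and what does each other level give for it? Unless the sentence names something else, read every energy as electronic energy at B3LYP-D3(BJ)/def2-SVP in the gas phase and every barrier as measured from the reactant at its lowest located minimum. On its own structures, the step has a 39.7 kcal/mol barrier at B3LYP-D3(BJ)/def2-SVP in the gas phase, in electronic energy, above the reactant at its lowest located minimum. How far apart do the two ends of the path stand? The calculation has a reaction energy of -5.8 kcal/mol at B3LYP-D3(BJ)/def2-SVP in the gas phase, in electronic energy, between the reactant and the product, each at its lowest located minimum.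

What does PBE0-D3(BJ)/def2-TZVP make of the saddle point? This single point gives a 41.5 kcal/mol barrier at PBE0-D3(BJ)/def2-TZVP//B3LYP-D3(BJ)/def2-SVP in the gas phase, in electronic energy, above the reactant at its lowest located minimum. From B3LYP-D3(BJ)/def2-SVP to PBE0-D3(BJ)/def2-TZVP//B3LYP-D3(BJ)/def2-SVP the barrier, counted from the reactant at its lowest located minimum, rises by 1.8 kcal/mol; both barriers are in electronic energy in the gas phase. For the two ends of the path, the same single points give a reaction energy of -6.5 kcal/mol at PBE0-D3(BJ)/def2-TZVP//B3LYP-D3(BJ)/def2-SVP in the gas phase, in electronic energy, between the reactant and the product, each at its lowest located minimum.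

What does ωB97M-V/def2-TZVP make of the saddle point, on the same structures once again? The step now has a 45.5 kcal/mol barrier at ωB97M-V/def2-TZVP//B3LYP-D3(BJ)/def2-SVP in the gas phase, in electronic energy, above the reactant at its lowest located minimum. From B3LYP-D3(BJ)/def2-SVP to ωB97M-V/def2-TZVP//B3LYP-D3(BJ)/def2-SVP the barrier, counted from the reactant at its lowest located minimum, rises by 5.8 kcal/mol; both barriers are in electronic energy in the gas phase. The two ends of the path stand at a reaction energy of -6.6 kcal/mol at ωB97M-V/def2-TZVP//B3LYP-D3(BJ)/def2-SVP in the gas phase, in electronic energy, between the reactant and the product, each at its lowest located minimum.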